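The azide `C[Si](C)(C)[N:8]=[N+:5]=[N-:3]` carries a trimethylsilyl group on N8, while N3 at its other end bears no substituent and N5 stands between them. The alkyne `COCC[C:2]#[CH:7]` has a hydrogen on C7 and a methoxyethyl chain on C2, with the chain's oxygen two carbons away from C2. The product `COCC[c:2]1[n:3][n:5][n:8]([Si](C)(C)C)[cH:7]1` holds a five-membered ring of C2, N3, N5, N8 and C7. Two bonds must form, N8-C7 and N3-C2. The silylated nitrogen thus ends up joined to the carbon with the hydrogen, and the bare nitrogen to the carbon with the chain.

The step drawn here, read from left to right, is a 1,3-dipolar cycloaddition of an azide to an alkyne.

What height might one guess from these structures? The forecaster judged neither partner strongly activated. The forecaster reasoned that the methoxyethyl chain would neither push nor pull electron density enough to matter. The forecaster reasoned that silicon on N8 would make the azide a marginally better partner than a plain alkyl azide. A barrier somewhat below the usual one for unactivated partners would then be expected.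

What energy might the whole step release? The forecaster expected the change of two pi bonds into two sigma bonds, with a ring gained, to make the reaction strongly exothermic.

How high is the saddle point? The level is ωB97M-V/def2-TZVP//B3LYP-D3(BJ)/def2-SVP in the gas phase, the energies are given in electronic energy and a barrier is counted from the separated molecules, unless something else is named. The calculation finds a 24.5 kcal/mol barrier above the separated molecules, in electronic energy at ωB97M-V/def2-TZVP//B3LYP-D3(BJ)/def2-SVP in the gas phase. The blind forecast of 22.0 kcal/mol for the barrier in electronic energy above the separated molecules at ωB97M-V/def2-TZVP//B3LYP-D3(BJ)/def2-SVP in the gas phase was 2.5 kcal/mol too low.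

What does zero-point energy do to that figure? The computed value here is a 25.2 kcal/mol barrier above the separated molecules, in electronic energy with zero-point energy at ωB97M-V/def2-TZVP//B3LYP-D3(BJ)/def2-SVP in the gas phase. The barrier, counted from the separated molecules, moves by 0.7 kcal/mol when electronic energy with zero-point energy takes the place of electronic energy at B3LYP-D3(BJ)/def2-SVP in the gas phase: the two values count as about the same.

What about enthalpy? The enthalpy of activation is the enthalpy difference between the saddle point and the separated reactants, so it includes the thermal energy of both alongside their zero-point energy. Its value is a 24.8 kcal/mol barrier above the separated molecules, in enthalpy at ωB97M-V/def2-TZVP//B3LYP-D3(BJ)/def2-SVP in the gas phase. The barrier, counted from the separated molecules, moves by 0.3 kcal/mol when enthalpy takes the place of electronic energy at B3LYP-D3(BJ)/def2-SVP in the gas phase: the two values count as about the same.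

And free energy? The harmonic treatment yields a 37.2 kcal/mol barrier above the separated molecules, in free energy (harmonic, 1 atm) at ωB97M-V/def2-TZVP//B3LYP-D3(BJ)/def2-SVP in the gas phase. The barrier, counted from the separated molecules, rises by 12.7 kcal/mol when free energy (harmonic, 1 atm) takes the place of electronic energy at B3LYP-D3(BJ)/def2-SVP in the gas phase.

How do the low modes enter? Treating them after Grimme yields a 38.6 kcal/mol barrier above the separated molecules, in free energy (low modes after Grimme, 1 atm) at ωB97M-V/def2-TZVP//B3LYP-D3(BJ)/def2-SVP in the gas phase.

What remains is the standard state. With harmonic modes the change of state brings a 35.3 kcal/mol barrier above the separated molecules, in free energy (harmonic, 1 M) at ωB97M-V/def2-TZVP//B3LYP-D3(BJ)/def2-SVP in the gas phase. With the Grimme treatment it brings a 36.7 kcal/mol barrier above the separated molecules, in free energy (low modes after Grimme, 1 M) at ωB97M-V/def2-TZVP//B3LYP-D3(BJ)/def2-SVP in the gas phase.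

Where does the step lead? The path ends with a reaction energy of -62.9 kcal/mol between the minima at the two ends of the path, in electronic energy at ωB97M-V/def2-TZVP//B3LYP-D3(BJ)/def2-SVP in the gas phase. The step also has a reaction energy of -61.5 kcal/mol between the minima at the two ends of the path, in electronic energy at B3LYP-D3(BJ)/def2-SVP in the gas phase. The two sides show a reaction energy of -66.2 kcal/mol between the separate, relaxed molecules of the two sides, in electronic energy at ωB97M-V/def2-TZVP//B3LYP-D3(BJ)/def2-SVP in the gas phase. The blind forecast of -60.0 kcal/mol for the reaction energy in electronic energy between the separate, relaxed molecules of the two sides at ωB97M-V/def2-TZVP//B3LYP-D3(BJ)/def2-SVP in the gas phase was 6.2 kcal/mol too high.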